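`CC(C)(C)/[CH:6]=[CH:4]/[O:5][CH2:1][C:3]#[CH:7]>>CC(C)(C)[C@H:6]([CH:7]=[C:3]=[CH2:1])[CH:4]=[O:5]`

`CCOC(=O)/[CH:6]=[CH:4]/[O:5][CH2:1][C:3]#[CH:7]>>CCOC(=O)[C@H:6]([CH:7]=[C:3]=[CH2:1])[CH:4]=[O:5]`

One class holds both reactions shown: taken from left to right as drawn, either one is a propargyl Claisen-type [3,3]-sigmatropic rearrangement to an allene.

Both reactions run through the same chain of six atoms, C6, C4, O5, C1, C3 and C7, and each has one molecule on the left-hand side and one on the right-hand side. On the left-hand side, C6 is double-bonded to C4, and C4 is joined through the ether oxygen O5 to the methylene carbon C1. C1 carries C3, which is triple-bonded to the terminal carbon C7. On the right-hand side stands an aldehyde that also holds an allene: O5 is the carbonyl oxygen on C4, C6 is a stereocentre bonded to C4 and C7, and C7, C3 and C1 form the allene, with C1 as its methylene end. The right-hand side has the new bond C6-C7, and O5-C1 is lost. C4-O5 rises to a double bond, as does C1-C3, and C6-C4 drops to a single bond. C3-C7 is triple on the left-hand side and double on the right-hand side. The one changed group is the substituent on C6: tert-butyl in the tert-butyl member, ethoxycarbonyl in the ethoxycarbonyl member. On each side it sits directly on C6, an atom whose bonds change.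

The four reaction energies are computed at B3LYP-D3(BJ)/def2-SVP for the gas phase; a reaction energy is, for both members, the difference between the reactant and the product, each at its lowest located minimum, left-hand side subtracted from right-hand side; two reaction energies within 1.0 kcal/mol of each other are too close to call; otherwise the more negative one is named as the lower; the same structures, optimised at B3LYP-D3(BJ)/def2-SVP, are used for both kinds of energy, and the harmonic frequencies come from that level; each free energy is that of ideal gases at 1 atm and 298.15 K.

For the reaction energy in electronic energy the calculation returns -23.3 kcal/mol for the tert-butyl member and -15.9 kcal/mol for the ethoxycarbonyl member: the tert-butyl member is lower in reaction energy by 7.4 kcal/mol.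

In free energy the tert-butyl member shows a reaction energy of -23.8 kcal/mol, the ethoxycarbonyl member one of -18.2 kcal/mol; the difference comes to 5.6 kcal/mol, and the lower value belongs to the tert-butyl member.

The difference, the ethoxycarbonyl member's reaction energy less the tert-butyl member's, is what a formal exchange would cost or give: the ethoxycarbonyl member's reaction forwards together with the tert-butyl member's backwards.

The shifts from electronic energy to free energy are -0.5 kcal/mol (the tert-butyl member) and -2.3 kcal/mol (the ethoxycarbonyl member); the difference between the two changes by 1.8 kcal/mol, from +7.4 kcal/mol to +5.6 kcal/mol.

Within the class (79 counted pairs from 54 reactions), a reaction energy shifts by 1.2 kcal/mol in the median, a difference by 0.9 kcal/mol (sizes only); eight in ten differences change by 1.5 kcal/mol at most; a lower member is named in electronic energy in 69 pairs; in free energy that member stays lower in 67, gives way in none, and the call is too close in 2; that count includes this pair.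

Looking ahead to the next pair of this class, no correction is applied: the difference in electronic energy is taken over in free energy, and eight times out of ten that misses by 1.5 kcal/mol or less; in 67 of the 69 ranked pairs the lower member stays the same; single reaction energies are shifted more, but less than twice as much: 1.2 kcal/mol against 0.9 kcal/mol in the median; what is measured is the change of the kind of energy, not the error of the harmonic treatment.

For this pair the rule is off by 1.8 kcal/mol, a miss outside the 1.5 kcal/mol that covers eight pairs in ten; in electronic energy as in free energy, the lower reaction energy belongs to the tert-butyl member.

How often such an estimate holds was counted on some computed cases of the class; for further cases it may hold less often.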